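Which bonds have to be made and broken in `C[C:1](=O)[N:4](C)/[C:2](C)=[N:6]/C1OCCO1>>C[C:1](=O)[N:6](C1OCCO1)/[C:2](C)=[N:4]/C`? You make C1-N6 and you break C1-N4. As drawn, from left to right, this step is a 1,3-shift of an acyl group between the two nitrogens of an amidine.

What are you looking at on the left? It is one molecule, and the product on the right is an isomer of it: nothing enters and nothing leaves. Take the reacting atoms in turn. C1 is the carbon of an acetyl group: it bears a methyl group and a doubly bonded oxygen, and its remaining bond runs to N4. N4 has three single bonds, to C1, to a methyl group and to C2. C2 is the amidine carbon: it bears a methyl group, has its single bond to N4 and has a double bond to N6. N6 has two neighbours, C2 and a carbon of a dioxolane ring.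

What is that ring? It has five atoms: two oxygens, two methylene carbons and the carbon between the two oxygens, and that last carbon is the one bonded to N6. The ring holds none of the bonds that change. No hydrogen sits on C1, N4, C2 or N6.

What else has to change once the acetyl group changes nitrogen? N4-C2 rises to a double bond, and C2-N6 drops to a single bond.

And what is new in the product? N6 now bears the acetyl group, the dioxolane ring and C2, all by single bonds, while N4 bears its methyl group and a double bond to C2.

Electronic energies in the gas phase, barriers from the reactant at its lowest located minimum; both levels on geometries from B3LYP-D3(BJ)/def2-SVP. Between M06-2X/def2-TZVP and ωB97M-V/def2-TZVP this step's barrier moves by -2.0 kcal/mol: from 31.7 kcal/mol to 29.7 kcal/mol. Among the 51 steps of its class computed alike the median move is -1.7 kcal/mol; between -2.0 kcal/mol and -1.3 kcal/mol lie eight of ten: this step lies at the lower edge of that span. For a next step of this class computed alike: add the class's median to the barrier at M06-2X/def2-TZVP and allow for 0.4 kcal/mol: in eight of ten or more of these steps the sum lay that near the barrier at ωB97M-V/def2-TZVP. On this step itself 31.7 kcal/mol with the median added gives 30.0 kcal/mol, 0.3 kcal/mol from the 29.7 kcal/mol at ωB97M-V/def2-TZVP: within that allowance; without the median added the miss is 2.0 kcal/mol; this step is itself among the 51 steps counted.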